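`O=C(C(F)(F)F)[C:5]#[N+:6][S-:1].c1csc([CH:2]=[O:3])c1`

The bonds to be made are C5-O3 and S1-C2, in the reaction `O=C(C(F)(F)F)[C:5]#[N+:6][S-:1].c1csc([CH:2]=[O:3])c1>>O=C(C(F)(F)F)[C:5]1=[N:6][S:1][C@@H:2](c2cccs2)[O:3]1`. The drawing marks no bond as broken outright. Two bonds stay in place with a changed order as drawn: C5-N6 is drawn triple on the left and double on the right, and O3-C2 drops to a single bond.

The step drawn here, read from left to right, is a 1,3-dipolar cycloaddition of a nitrile sulfide to a carbonyl group.

Take the left-hand side atom by atom. In the first molecule a chain runs from S1 through N6 to C5, and C5 carries a carbonyl group that in turn bears a trifluoromethyl group. S1 has the formal negative charge and N6 the formal positive charge. In the second molecule, C2 is the aldehyde carbon: it holds a hydrogen, the thiophene ring and a double bond to O3.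

Now the right-hand side. The product carries a five-membered ring, and its drawing has no formal charges. Walking around the ring, one meets C5, N6, S1, C2 and O3, and O3 is joined back to C5. The carbonyl group with the trifluoromethyl group stays on C5, and the thiophene ring stays on C2. S1 is now bonded to the former aldehyde carbon and C5 to the former aldehyde oxygen.

The remaining questions lie along the path. The level is B3LYP-D3(BJ)/def2-SVP in the gas phase and the energies are given in electronic energy, unless something else is named; a barrier is counted from the complex of the two partners. By bond order is meant the Wiberg bond order in the IAO basis, by charge the IAO charge. The path has a single stage.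

How long are C5-O3 and S1-C2 at a point on the climb? 24% into the stretch of the path in which the bonds change, the electronic energy at B3LYP-D3(BJ)/def2-SVP in the gas phase stands at 9.6 kcal/mol above the complex of the two partners; C5-O3 is 2.14 Å long (bond order 0.15), S1-C2 is 2.90 Å long (0.12).

Where does the transition state lie? The transition state comes at 41% of the stretch of the path in which the bonds change.

How far have the bond changes come there? Judged by how far the bond changes have come at the transition state, 32% on average (under 40% early, over 60% late), the transition state is early; the per cent of the stretch says where it lies on the way, which is another measure.

How high does the energy stand at that saddle point? Computed, the climb comes out as a barrier of 12.1 kcal/mol in electronic energy above the complex of the two partners at B3LYP-D3(BJ)/def2-SVP in the gas phase. Beside it stands a barrier of 13.6 kcal/mol in electronic energy above the complex of the two partners at ωB97M-V/def2-TZVP//B3LYP-D3(BJ)/def2-SVP in the gas phase.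

Past the transition state, how long are C5-O3 and S1-C2? 49% into the stretch of the path in which the bonds change, the electronic energy at B3LYP-D3(BJ)/def2-SVP in the gas phase stands at 11.1 kcal/mol above the complex of the two partners; C5-O3 is 1.75 Å long (bond order 0.52), S1-C2 is 2.71 Å long (0.32).

At 49% of that stretch the path is not yet at its end: the energy there lies 27.7 kcal/mol above the minimum at the product end of the path. The calculation finds a -16.6 kcal/mol reaction energy in electronic energy between the minima at the two ends of the path at B3LYP-D3(BJ)/def2-SVP in the gas phase. For steps of this kind the more reliable ωB97M-V/def2-TZVP puts the reaction energy about 13 kcal/mol lower than B3LYP-D3(BJ)/def2-SVP does, which would make it about -30 kcal/mol for this step.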